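In `Fc1c(F)c(F)c(-c2cnc[c:2]([N:6]=[N+:7]=[N-:9])[n:5]2)c(F)c1F>>Fc1c(F)c(F)c(-c2cnc[c:2]3[n:6][n:7][n:9][n:5]23)c(F)c1F`, the azide group sits on C2, and N5 is the ring nitrogen next to C2. On its other side, N5 is bonded to the ring carbon that bears the pentafluorophenyl group. Within the azide group, N6 is attached to C2, N7 is the central nitrogen with the formal positive charge, and N9 is the end nitrogen with the formal negative charge. The ring of the reactant is six-membered and holds two nitrogen atoms.

What must change? The one bond drawn as new is N5-N9, and it closes a ring through C2, N6, N7 and N9. The product carries a five-membered ring fused to the six-membered one. As drawn, from left to right, this step is an azide-tetrazole ring closure.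

Which structures do the energies rest on? The saddle point and the minima on both sides were optimised at B3LYP-D3(BJ)/def2-SVP, and every other level here is a single point on those structures. Unless something else is named, an energy here is an electronic energy at B3LYP-D3(BJ)/def2-SVP in the gas phase and a barrier is counted from the reactant at its lowest located minimum.

How high is the barrier at the geometry's own level? For this ring closure, the calculation arrives at a 22.0 kcal/mol barrier above the reactant at its lowest located minimum, in electronic energy at B3LYP-D3(BJ)/def2-SVP in the gas phase.

What barrier does each single point give for the same saddle point? The first of them yields a 19.7 kcal/mol barrier above the reactant at its lowest located minimum, in electronic energy at B3LYP/6-31G(d)//B3LYP-D3(BJ)/def2-SVP in the gas phase. The second, on the same basis set, comes out with an 18.6 kcal/mol barrier above the reactant at its lowest located minimum, in electronic energy at B3LYP-D3(BJ)/6-31G(d)//B3LYP-D3(BJ)/def2-SVP in the gas phase. The third, with a different basis set, returns a 21.8 kcal/mol barrier above the reactant at its lowest located minimum, in electronic energy at B3LYP-D3(BJ)/def2-TZVP//B3LYP-D3(BJ)/def2-SVP in the gas phase. The fourth, with a different functional, stands at a 23.5 kcal/mol barrier above the reactant at its lowest located minimum, in electronic energy at ωB97X-D/def2-SVP//B3LYP-D3(BJ)/def2-SVP in the gas phase.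

Where does the product stand against the reactant? The geometry's own level has a 3.9 kcal/mol reaction energy between the reactant and the product, each at its lowest located minimum, in electronic energy at B3LYP-D3(BJ)/def2-SVP in the gas phase. The first single point yields a 1.7 kcal/mol reaction energy between the reactant and the product, each at its lowest located minimum, in electronic energy at B3LYP/6-31G(d)//B3LYP-D3(BJ)/def2-SVP in the gas phase. The second comes out with a 0.3 kcal/mol reaction energy between the reactant and the product, each at its lowest located minimum, in electronic energy at B3LYP-D3(BJ)/6-31G(d)//B3LYP-D3(BJ)/def2-SVP in the gas phase. The third returns a 4.2 kcal/mol reaction energy between the reactant and the product, each at its lowest located minimum, in electronic energy at B3LYP-D3(BJ)/def2-TZVP//B3LYP-D3(BJ)/def2-SVP in the gas phase. The fourth stands at a -0.1 kcal/mol reaction energy between the reactant and the product, each at its lowest located minimum, in electronic energy at ωB97X-D/def2-SVP//B3LYP-D3(BJ)/def2-SVP in the gas phase.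

How far does each single point lie from the geometry's own level for the barrier? Taking them in the same order, going from B3LYP-D3(BJ)/def2-SVP to B3LYP/6-31G(d)//B3LYP-D3(BJ)/def2-SVP, in electronic energy in the gas phase, lowers the barrier, counted from the reactant at its lowest located minimum, by 2.3 kcal/mol. For the second, going from B3LYP-D3(BJ)/def2-SVP to B3LYP-D3(BJ)/6-31G(d)//B3LYP-D3(BJ)/def2-SVP, in electronic energy in the gas phase, lowers the barrier, counted from the reactant at its lowest located minimum, by 3.4 kcal/mol. For the third, going from B3LYP-D3(BJ)/def2-SVP to B3LYP-D3(BJ)/def2-TZVP//B3LYP-D3(BJ)/def2-SVP, in electronic energy in the gas phase, moves the barrier, counted from the reactant at its lowest located minimum, by 0.2 kcal/mol: the two values count as about the same. For the fourth, going from B3LYP-D3(BJ)/def2-SVP to ωB97X-D/def2-SVP//B3LYP-D3(BJ)/def2-SVP, in electronic energy in the gas phase, raises the barrier, counted from the reactant at its lowest located minimum, by 1.5 kcal/mol.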